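The forecaster could see the two drawn molecules, the bonds that change, the level and the medium. It could see no number of the calculation: no energy, no length, no bond order.

What stands in the drawing? The reaction as drawn is `CC(C)(C)[N+:1](=[CH2:7])[O-:4].C[CH:9]=[CH2:6]>>CC(C)(C)[N:1]1[CH2:7][CH2:6][C@@H:9](C)[O:4]1`. The step drawn here, read from left to right, is a 1,3-dipolar cycloaddition of a nitrone to an alkene. Partner A is `[CH2:7]=[N+:1]([O-:4])C(C)(C)C`, which bears N1, O4 and C7, and partner B is `[CH2:6]=[CH:9]C`, which bears C6 and C9. N1 bears the tert-butyl group and a formal positive charge, and O4 bears a formal negative charge. C7 is the methylene end of the nitrone. C9 bears the methyl group, and C6 is the terminal carbon of the double bond. Two bonds form, C7-C6 and O4-C9. C7-N1 drops to a single bond, and C6-C9 drops to a single bond. The product holds a five-membered ring of N1, C7, C6, C9 and O4. The path treated here is the exo one.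

What should the barrier be, before any number is known? The forecaster reasoned that the ring would close in one motion. It judged partner B to be weakly activated. The forecaster expected an ordinary gap between the partners. It reasoned that the barrier should be ordinary too. It expected the weakly bound complex of the two partners to lower the starting point.

Where should the new bonds stand at the transition state? The forecaster reasoned that the unsubstituted nitrone carbon C7 should seek the terminal carbon C6. It expected O4 to take the internal carbon C9. It thought that the methyl group on C9 should help that carbon carry some positive character. It expected that C7-C6 would be shorter at the transition state than O4-C9.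

What should the transition state look like? The forecaster pictured both forming bonds as still long at that point. It concluded that the transition state should be central.

Now the geometry. The optimised saddle point has a C7-C6 distance of 2.13 Å at the transition state. The forecast of 2.18 Å for C7-C6 came out 0.05 Å too long, which counts as a hit. At the oxygen end, the same structure has an O4-C9 distance of 2.16 Å. The forecast of 2.32 Å for O4-C9 came out 0.16 Å too long. The path ends with a C7-C6 distance of 1.54 Å at the product end of the path and an O4-C9 distance of 1.45 Å.

How high is the climb? Energies are given in electronic energy at ωB97M-V/def2-TZVP//B3LYP-D3(BJ)/def2-SVP in the gas phase and a barrier is counted from the complex of the two partners, unless something else is named. The frontier orbitals come in here. The gap from the HOMO of partner A to the LUMO of partner B at B3LYP-D3(BJ)/def2-SVP, 6.5 eV, and the gap from the HOMO of partner B to the LUMO of partner A at B3LYP-D3(BJ)/def2-SVP, 6.4 eV, are about the same. Next comes the price of bringing the partners into the geometry of the saddle point. The electronic distortion energy of partner B at B3LYP-D3(BJ)/def2-SVP in the gas phase, 8.0 kcal/mol, is smaller than that of partner A, 13.3 kcal/mol. The 13.3 kcal/mol of electronic energy to distort partner A, the 8.0 kcal/mol of electronic energy to distort partner B and the electronic interaction energy of -14.4 kcal/mol between them add up to the barrier of 6.9 kcal/mol in electronic energy above the separated molecules at B3LYP-D3(BJ)/def2-SVP in the gas phase. For the step as drawn, the calculation gives a barrier of 16.2 kcal/mol in electronic energy above the complex of the two partners at ωB97M-V/def2-TZVP//B3LYP-D3(BJ)/def2-SVP in the gas phase. The blind forecast of 15.5 kcal/mol for the barrier in electronic energy above the complex of the two partners at ωB97M-V/def2-TZVP//B3LYP-D3(BJ)/def2-SVP in the gas phase came out 0.7 kcal/mol too low, which counts as a hit.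

What does the whole step release? Between its two ends stands a -29.2 kcal/mol reaction energy in electronic energy between the minima at the two ends of the path at ωB97M-V/def2-TZVP//B3LYP-D3(BJ)/def2-SVP in the gas phase.

How far have the bonds come at the saddle point, and how much charge has moved? By bond order is meant the Wiberg bond order in the IAO basis, by charge the IAO charge, at B3LYP-D3(BJ)/def2-SVP. On the charge, partner A has taken up 0.03 e of charge at the transition state, and partner B has given up 0.03 e of charge at the transition state. Within the partners, the optimised structure has C7-N1 with a bond order of 1.37 at the transition state, C6-C9 with a bond order of 1.51 and N1-O4 with a bond order of 1.21. Between them it has C7-C6 with a bond order of 0.42 and O4-C9 with a bond order of 0.32. Along the path the bonds change in one stage. C7-C6 has covered 43% of the way to its product bond order at the transition state, and O4-C9 has covered 35% of the way to its product bond order. The two forming bonds have made 39% of their change in bond order on average. The blind forecast that the transition state would be central does not hold: the transition state is early.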